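`CN(C)[C:8](=[CH2:6])[O:4][CH2:3]/[CH:5]=[CH:1]/C(F)F`

Question: which bonds change in this rearrangement, and how high is its barrier?

On C8 sit the dimethylamino group, the oxygen O4 and the methylene end C6, which is drawn with a double bond to C8. O4 carries the methylene carbon C3, C3 is joined to C5, and C5 has a trans double bond to C1, which bears the difluoromethyl group. The reaction as drawn is `CN(C)[C:8](=[CH2:6])[O:4][CH2:3]/[CH:5]=[CH:1]/C(F)F>>CN(C)[C:8]([CH2:6][C@@H:1](C(F)F)[CH:5]=[CH2:3])=[O:4]`.

Reading along the reactant from C6 gives an open chain of six atoms, C6, C8, O4, C3, C5 and C1, with a double bond at each end. The product links the two end carbons, so C6-C1 forms. The product has no link between O4 and C3, so O4-C3 breaks. The oxygen now stands on C8 alone, as the carbonyl oxygen of a dimethylamide group: C8-O4 rises to a double bond, and C6-C8 drops to a single bond. At the other end of the chain, C3 is now the methylene end of a vinyl group: C3-C5 rises to a double bond, and C5-C1 drops to a single bond. That makes one bond formed, one broken and four with a changed order, all in the same step. The three-carbon unit C3, C5, C1 thus leaves O4 at C3 and reaches C6 at C1, so it is joined by its other end. The dimethylamino group stays on C8 and the difluoromethyl group stays on C1. In the product C1 bears hydrogen, the difluoromethyl group, C5 and C6, four different groups, so C1 is a stereocentre. At the saddle point the reacting atoms form a ring of six atoms, a chair.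

Each number in a solvent rests on single points at the gas-phase geometries, in electronic energy at B3LYP-D3(BJ)/def2-SVP, and is set against the gas phase; the barrier is counted from the minimum at the reactant end of the path; up to 0.5 kcal/mol counts as about the same. The calculation gives this rearrangement a barrier of 18.6 kcal/mol in the gas phase. In acetonitrile the conductor-like model lowers the barrier by 0.2 kcal/mol and SMD leaves it unchanged to the tenth of a kcal/mol: both count as about the same as in the gas phase. In toluene the conductor-like model lowers the barrier by 0.1 kcal/mol and SMD lowers it by 0.1 kcal/mol: both count as about the same as in the gas phase. Between the two solvents in the conductor-like model the barrier differs by 0.1 kcal/mol, which counts as about the same. By charge is meant the IAO charge. The labelled atoms are C1, C3, C5, O4, C6 and C8 as drawn, and at them C6-C1 forms, O4-C3 breaks, C8-O4 and C3-C5 each rise to a double bond, and C6-C8 and C5-C1 each drop to a single bond. Signs aside, the labelled atoms bear 0.15 e more charge at the transition state than at the reactant end of the path. Of every 100 steps computed alike whose labelled atoms bear over 0.10 e more charge, signs aside, at the transition state, acetonitrile in the conductor-like model lowers the barrier in 71, leaves it about the same in 20 and raises it in 9: this step is one of the 20 with about the same barrier; in SMD acetonitrile leaves this step's barrier about the same.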